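The bonds to be made and broken, named by their atom labels, are read from the drawn reaction `O=[c:9]1[o:1][n:5][c:8](-[c:3]2ccc(-c3c(F)c(F)c(F)c(F)c3F)cc2)[o:2]1>>O=[C:9]=[O:1].Fc1c(F)c(F)c(-c2cc[c:3]([N:5]=[C:8]=[O:2])cc2)c(F)c1F`. The step drawn here, read from left to right, is a loss of carbon dioxide from a dioxazolone to an isocyanate (the Lossen type). One bond has to form, C3-N5, and three have to break: C3-C8, N5-O1 and C9-O2. The reactant holds all the labelled atoms except C3 in one five-membered ring, which runs C9, O1, N5, C8, O2 and back to C9. Within that ring C9 is a carbonyl carbon: it bears an exocyclic oxygen atom, which has no label, and is bonded to the two ring oxygens O1 and O2. N5 stands between O1 and C8 and carries no substituent. C8 stands between N5 and O2 and holds the aryl group, attached through C3. C3 belongs to a benzene ring, and that ring carries, para to C3, a pentafluorophenyl group with a fluorine atom on each of its five free ring positions. This group is unchanged on both sides of the arrow. Breaking N5-O1 and C9-O2 opens the five-membered ring and releases C9, O1 and the carbonyl oxygen as carbon dioxide, in which O1-C9 rises to a double bond. In the isocyanate, the new C3-N5 bond places the aryl group on nitrogen, and C8, with C3-C8 broken, keeps its double bond to N5 while C8-O2 rises to a double bond. The geometries come from B3LYP-D3(BJ)/def2-SVP; the barriers, electronic energies in the gas phase, count from the reactant at its lowest located minimum. This step's barrier reads 42.4 kcal/mol at B3LYP-D3(BJ)/def2-SVP and 38.1 kcal/mol at B3LYP-D3(BJ)/def2-TZVP, a move by -4.3 kcal/mol. Eight of ten of the 132 steps of its class computed alike show a move between -4.5 kcal/mol and -3.1 kcal/mol, with a median of -3.9 kcal/mol: this step lies inside that span. The barrier at B3LYP-D3(BJ)/def2-SVP with the class's median added came within 0.8 kcal/mol of the barrier at B3LYP-D3(BJ)/def2-TZVP in eight of ten or more of these steps: allow for as much on a next step of the class. On this step itself 42.4 kcal/mol with the median added gives 38.5 kcal/mol, 0.4 kcal/mol from the 38.1 kcal/mol at B3LYP-D3(BJ)/def2-TZVP: within that allowance. B3LYP-D3(BJ)/def2-TZVP puts this step's barrier too low: on the same geometries ωB97M-V/def2-TZVP gives 45.1 kcal/mol.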